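What happens at the labelled atoms in the step `COC(=O)[N-:7][N+:8](C)=[CH2:6].CC(=O)[C:4](C)=[CH2:3]>>COC(=O)[N:7]1[N:8](C)[CH2:6][C@:4](C)(C(C)=O)[CH2:3]1`, and what does the calculation give for it?

On the left, N7 carries the methoxycarbonyl group and a formal negative charge. Its neighbour N8 carries a methyl group and a formal positive charge, and is doubly bonded to the methylene carbon C6. In the other molecule, a ketone, C4 carries a methyl group and the acetyl group and is doubly bonded to the methylene carbon C3. The step drawn here, read from left to right, is a 1,3-dipolar cycloaddition of an azomethine imine to an alkene. The azomethine imine is `C=[N+](C)[N-]C(=O)OC` and the alkene is `C=C(C)C(C)=O`.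

Two bonds form on the product side. C6-C4 forms between the carbon end of the azomethine imine and the substituted carbon of the alkene, and N7-C3 forms between the nitrogen end of the azomethine imine and the methylene end of the alkene. C6-N8 drops to a single bond, and C4-C3 drops to a single bond. Both formal charges are gone from the product, `COC(=O)[N:7]1[CH2:3][C@@:4](C)(C(C)=O)[CH2:6][N:8]1C`, a five-membered ring with two adjacent nitrogen atoms. C4 now has four bonds to carbon and is drawn with a defined configuration.

One set of geometries, optimised at B3LYP-D3(BJ)/def2-SVP, serves both levels; the energies are electronic, in the gas phase; a reaction energy is the difference between the separate, relaxed molecules of the two sides. The reaction energy of this step is -43.1 kcal/mol at B3LYP-D3(BJ)/def2-SVP, -44.9 kcal/mol at ωB97M-V/def2-TZVP: a shift of -1.8 kcal/mol. Among the 238 steps counted for this class, shifts run from -2.9 kcal/mol to -0.7 kcal/mol in eight cases of ten, with a median of -1.9 kcal/mol; among those counted, this step lies inside that span. For a further step of this class, its reaction energy at B3LYP-D3(BJ)/def2-SVP less 1.9 kcal/mol stands for the one at ωB97M-V/def2-TZVP; 1.2 kcal/mol is the margin, as far as that span reaches from the median; the margin tells how well the one level can stand in for the other in this class, not how accurate either is. Applied to this step, the rule turns -43.1 kcal/mol into -45.0 kcal/mol (less 1.9 kcal/mol); at ωB97M-V/def2-TZVP the calculation gives -44.9 kcal/mol, a gap of 0.1 kcal/mol, inside the margin.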